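Question: for the hydrogen shift `O=[N+]([O-])[CH2:7]/[CH:4]=[CH:9]\[CH:2]=[CH2:8]>>O=[N+]([O-])/[CH:7]=[CH:4]/[CH:9]=[CH:2]\[CH3:8]`, how high is the barrier at each of the levels applied to the same stationary points, and by how much does each of them differ from the level of the geometries?

Answer. Start with the groups around the reacting atoms. In the reactant `O=[N+]([O-])[CH2:7]/[CH:4]=[CH:9]\[CH:2]=[CH2:8]`, C7 carries the nitro group, the migrating hydrogen H7 and the chain carbon C4. From C4 the chain runs through C9 and C2 to the terminal methylene carbon C8, with double bonds drawn at C4-C9 and C2-C8. In the product `O=[N+]([O-])/[CH:7]=[CH:4]/[CH:9]=[CH:2]\[CH3:8]`, the former H7 sits on C8, which has become a methyl carbon, and the nitro group now stands on a doubly bonded carbon.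

The bond changes can be read directly from these two drawings. H7-C7 breaks and H7-C8 forms. C7-C4 rises to a double bond, and so does C9-C2. C4-C9 drops to a single bond, and so does C2-C8. One hydrogen passes from one end of a chain of five carbons to the other, and both double bonds move one position toward the nitro group.

The saddle point and the minima on both sides were optimised at B3LYP-D3(BJ)/def2-SVP, and every other level is a single point on those geometries. Before any energy, the convention: energies are given in electronic energy at B3LYP-D3(BJ)/def2-SVP in the gas phase, unless something else is named, and a barrier is counted from the reactant at its lowest located minimum.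

How high is the barrier at the geometry's own level and at the four others? For this hydrogen shift, the barrier in electronic energy above the reactant at its lowest located minimum in the gas phase, always with the saddle point and the minima on both sides as optimised at B3LYP-D3(BJ)/def2-SVP, comes to 31.4 kcal/mol at B3LYP-D3(BJ)/def2-SVP, 32.0 kcal/mol at B3LYP-D3(BJ)/6-31G(d), 29.4 kcal/mol at PBE0-D3(BJ)/def2-SVP, 35.2 kcal/mol at ωB97M-V/def2-TZVP and 33.2 kcal/mol at ωB97X-D/def2-SVP.

What does the reaction energy come to in the same order of levels? At the level of the geometries the step has a reaction energy of -5.2 kcal/mol in electronic energy between the separate, relaxed molecules of the two sides at B3LYP-D3(BJ)/def2-SVP in the gas phase. With the other basis set it has a reaction energy of -6.0 kcal/mol in electronic energy between the separate, relaxed molecules of the two sides at B3LYP-D3(BJ)/6-31G(d)//B3LYP-D3(BJ)/def2-SVP in the gas phase. Next stands a reaction energy of -5.4 kcal/mol in electronic energy between the separate, relaxed molecules of the two sides at PBE0-D3(BJ)/def2-SVP//B3LYP-D3(BJ)/def2-SVP in the gas phase. The two remaining single points give a reaction energy of -3.4 kcal/mol in electronic energy between the separate, relaxed molecules of the two sides at ωB97M-V/def2-TZVP//B3LYP-D3(BJ)/def2-SVP in the gas phase and a reaction energy of -4.3 kcal/mol in electronic energy between the separate, relaxed molecules of the two sides at ωB97X-D/def2-SVP//B3LYP-D3(BJ)/def2-SVP in the gas phase.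

Which way, and by how much, does each single-point level shift the barrier? Taking the levels in the same order, set against B3LYP-D3(BJ)/def2-SVP, B3LYP-D3(BJ)/6-31G(d)//B3LYP-D3(BJ)/def2-SVP moves the barrier, counted from the reactant at its lowest located minimum, by 0.6 kcal/mol, which counts as about the same, both in electronic energy in the gas phase. Set against B3LYP-D3(BJ)/def2-SVP, PBE0-D3(BJ)/def2-SVP//B3LYP-D3(BJ)/def2-SVP lowers the barrier, counted from the reactant at its lowest located minimum, by 2.0 kcal/mol, both in electronic energy in the gas phase. Set against B3LYP-D3(BJ)/def2-SVP, ωB97M-V/def2-TZVP//B3LYP-D3(BJ)/def2-SVP raises the barrier, counted from the reactant at its lowest located minimum, by 3.8 kcal/mol, both in electronic energy in the gas phase. Set against B3LYP-D3(BJ)/def2-SVP, ωB97X-D/def2-SVP//B3LYP-D3(BJ)/def2-SVP raises the barrier, counted from the reactant at its lowest located minimum, by 1.8 kcal/mol, both in electronic energy in the gas phase.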